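`C[C:8]1=[C:3](c2ccco2)[CH2:1][S:7](=O)(=O)[CH2:2]1>>C[C:8]([C:3](c1ccco1)=[CH2:1])=[CH2:2].O=[S:7]=O`

`C[C:8]1=[C:3](F)[CH2:1][S:7](=O)(=O)[CH2:2]1>>C[C:8]([C:3](F)=[CH2:1])=[CH2:2].O=[S:7]=O`

Taken from left to right as drawn, the one reaction is a cheletropic loss of sulfur dioxide from a 3-sulfolene to a diene and so is the other.

The 2-furyl member and the fluoro member share one ring and one way of taking it apart. On the left-hand side of each stands a five-membered ring of C1, C3, C8, C2 and S7: S7 carries two oxygens and is bonded to the methylene carbons C1 and C2, a double bond joins C3 and C8, and C8 carries a methyl group. On the right-hand side of each stand two separate molecules: sulfur dioxide, made up of S7 and its two oxygens, and an open-chain diene with the carbon sequence C1, C3, C8, C2. C1-S7 and C2-S7 break. C1-C3 and C8-C2 rise to double bonds, and C3-C8 drops to a single bond. The one group that is changed stands on C3: a furan ring, bonded through its carbon next to the ring oxygen, in the 2-furyl member, and a fluorine atom in the fluoro member. On both sides the group sits on an atom whose bonds change. On the left-hand side, C1 stands between C3 and S7, placing the group one atom away from a breaking bond. On the right-hand side, C3 is an inner carbon of the diene.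

Neither the kind of energy nor the medium changes: each number is an electronic reaction energy in the gas phase; for both members the reaction energy is taken between the separate, relaxed molecules of the two sides, right-hand side less left-hand side; at neither level is a structure relaxed again: reactants and products stand as optimised at B3LYP-D3(BJ)/def2-SVP; two reaction energies within 1.0 kcal/mol of each other are too close to call; otherwise the more negative one is named as the lower.

Taken at B3LYP-D3(BJ)/def2-SVP, the reaction energy is 12.7 kcal/mol in the 2-furyl member's case and 5.1 kcal/mol in the fluoro member's: the fluoro member is lower in reaction energy by 7.6 kcal/mol.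

The 2-furyl member has a reaction energy of 20.4 kcal/mol at ωB97M-V/def2-TZVP, the fluoro member one of 15.1 kcal/mol; the two differ by 5.3 kcal/mol, with the fluoro member the lower.

The difference, the fluoro member's reaction energy less the 2-furyl member's, is itself a reaction energy: that of a formal exchange, the fluoro member's reaction run forwards and the 2-furyl member's run backwards.

As the level changes, the 2-furyl member's reaction energy shifts by +7.7 kcal/mol, the fluoro member's by +10.0 kcal/mol; that takes the difference from -7.6 kcal/mol to -5.3 kcal/mol: a change of 2.3 kcal/mol.

Within the class (397 counted pairs from 293 reactions), this change of level shifts a reaction energy by 9.1 kcal/mol and the difference within a pair by 0.7 kcal/mol, median sizes; in eight pairs out of ten the difference changes by at most 1.5 kcal/mol; ranking is possible at B3LYP-D3(BJ)/def2-SVP for 300 pairs: at ωB97M-V/def2-TZVP the ranking comes out the same in 269, opposite in none, too close to call in 31; that count includes this pair.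

For a pair of the class that was not counted, carry the difference at B3LYP-D3(BJ)/def2-SVP over unchanged; eight times out of ten the difference at ωB97M-V/def2-TZVP lies within 1.5 kcal/mol of that; the ranking is kept in 269 of 300 ranked pairs; the 0.7 kcal/mol of a difference compares with 9.1 kcal/mol for a reaction energy on its own: at least double; what is measured is the change of level, not the error of either level.

Carried over unchanged, this pair's difference would be off by 2.3 kcal/mol, outside the 1.5 kcal/mol allowed; and the fluoro member keeps the lower reaction energy from B3LYP-D3(BJ)/def2-SVP to ωB97M-V/def2-TZVP.

How often such an estimate holds was counted on some computed cases of the class; for further cases it may hold less often.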